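Which bonds have to be made and broken between the labelled atoms of `[CH2:6]=[N+:3]=[N-:9].c1cncc(C[C:4]#[CH:2])c1>>c1cncc(C[C:4]2=[CH:2][N:9]=[N:3][CH2:6]2)c1`? As drawn, from left to right, this step is a 1,3-dipolar cycloaddition of a diazo compound to an alkyne. C6-C4 and N9-C2 are the two new bonds on the product side. No bond is lost outright. What changes besides? C6-N3 drops to a single bond, and the triple bond C4-C2 drops to a double bond.

What are the molecules? On the left you have diazomethane, `[CH2:6]=[N+:3]=[N-:9]`, a chain of C6, N3 and N9 with the positive formal charge on N3 and the negative one on N9. C6 is its methylene end, with two hydrogens. Its partner is `[CH:2]#[C:4]Cc1cccnc1`, a terminal alkyne. C2 is the alkyne carbon with one hydrogen, and C4 carries a methylene group that links it to a pyridine ring, at a position meta to the ring nitrogen. And on the right? You have `[CH:2]1=[C:4](Cc2cccnc2)[CH2:6][N:3]=[N:9]1`, a molecule with no formal charges. It holds a five-membered ring of three carbons and two adjacent nitrogens. C6-C4 joins the methylene carbon of the diazo part to the substituted alkyne carbon, and N9-C2 joins the terminal nitrogen to the alkyne carbon with the hydrogen.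

The geometries come from B3LYP-D3(BJ)/def2-SVP and stay the same at both levels; reaction energies are differences between the separate, relaxed molecules of the two sides; the energies are electronic, in the gas phase. From B3LYP-D3(BJ)/def2-SVP to ωB97M-V/def2-TZVP this step's reaction energy goes from -55.7 kcal/mol to -57.4 kcal/mol; that is a shift of -1.7 kcal/mol. Within the class, over 479 counted steps, the median shift is -2.4 kcal/mol, with eight of ten between -4.2 kcal/mol and -0.6 kcal/mol; this step, one of those counted, lies inside that span. With a further step of this class in hand, the class's rule gives that step's reaction energy at ωB97M-V/def2-TZVP as the one at B3LYP-D3(BJ)/def2-SVP less 2.4 kcal/mol, usually to within 1.8 kcal/mol (how far that span reaches from its median); what the margin covers is the shift's spread among the counted steps, not the error of either level. On this step: -55.7 kcal/mol less 2.4 kcal/mol gives -58.1 kcal/mol; the calculation at ωB97M-V/def2-TZVP has -57.4 kcal/mol, a gap of 0.7 kcal/mol, inside the margin.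

How often such an estimate holds was counted on some computed cases of the class; for further cases it may hold less often.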